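In `n1(C2Cc3ccccc3C2)nc(-c2ccc(Cl)c([c:3]2)OC[CH:1]=[CH2:9])c2c(ncnc12)N>>C1c2c(cccc2)CC1n1nc(-c2[c:3]3c(OC[CH:1][CH2:9]3)c(cc2)Cl)c2c1ncnc2N`, the one bond to make is C9-C3, and no bond has to break. C9-C1 is the double bond of the allyl group in the reactant and becomes a single bond in the product. The change drawn is an attack of an aryl radical on an allyl group that closes a six-membered ring.

I want the neighbours sorted out before any numbers. C3 is the aryl carbon that bears the radical, and it stands between the carbon bearing the allyl oxygen and the carbon bearing the fused nitrogen ring system. The chlorine sits next to the carbon bearing oxygen. C9 is the methylene end of the allyl group. C1 carries one hydrogen and is linked to the methylene group on oxygen. In the product, C9 is a methylene group bonded to C3 and C1, and the unpaired electron sits on C1, inside the new ring.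

How far apart are C9 and C3 in the transition state, and how much has the double bond stretched? For comparison, the alkene has C9-C1 of length 1.32 Å at the path's start. The calculation then has C9-C3 at 2.33 Å at the saddle point, alongside C9-C1 measuring 1.35 Å at the saddle. The finished ring has C9-C3 measuring 1.51 Å at the path's product end, with C9-C1 at 1.48 Å at the product end of the path.

How high does the barrier lie, and where does the step finish? Now the energies: the scale is gas-phase free energy (low modes after Grimme, 298 K, 1 atm), from the reactant-side minimum. The neural network potential OrbMol v2 supplied both energies and geometries. The climb comes out as a 5.5 kcal/mol barrier. The step finishes with a -36.1 kcal/mol reaction energy between the minima at either end. The barrier comes from a single initial conformer. The potential approximates ωB97M-V in def2-TZVPD.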